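`CC(=O)OC[N+:2]([BH-:6](C)C)=[CH2:3]`

Notes to self. N2 carries three groups: C3, a bare methylene end joined by a double bond; B6, which holds two methyl groups and H6; and a methylene that leads through oxygen to the ester group. The formal charges are plus on N2 and minus on B6. So H6 sits on B6, B6 sits on N2, and N2 is joined to C3.

The step as drawn: `CC(=O)OC[N+:2]([BH-:6](C)C)=[CH2:3]>>CC(=O)OC[N:2]([B:6](C)C)[CH3:3]`.

The step drawn here, read from left to right, is a hydride shift from boron to carbon in the Lewis adduct of a borane and an imine.

The step starts from the Lewis adduct of the borane and the imine, and the B-N bond stays; this calculation treats that adduct alone, in the gas phase.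

Reading the drawing, H6-C3 forms, B6-H6 breaks and N2-C3 drops to a single bond.

From the structures one would expect a strongly downhill step. The forecaster reasoned that boron and nitrogen would share a strong dative pi interaction in the product. It reasoned that a weak boron-hydrogen bond would be traded for a strong carbon-hydrogen bond. It also thought that the separation of formal charge would disappear. For the climb, the hydride should already be in position over the cationic methylene carbon. The anionic boron should release it readily. The strong pull of the reaction should bring the transition state down further.

Now for energies. What follows is electronic energy at ωB97M-V/def2-TZVP on geometries from B3LYP-D3(BJ)/def2-SVP in the gas phase wherever nothing else is named, with each barrier counted from the reactant at its lowest located minimum. The calculation gives a 24.2 kcal/mol barrier in electronic energy above the reactant at its lowest located minimum at ωB97M-V/def2-TZVP//B3LYP-D3(BJ)/def2-SVP in the gas phase.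

The blind forecast of 14.0 kcal/mol for the barrier in electronic energy above the reactant at its lowest located minimum at ωB97M-V/def2-TZVP//B3LYP-D3(BJ)/def2-SVP in the gas phase lies 10.2 kcal/mol under the calculated value.

Zero-point energy comes in next, with a 23.2 kcal/mol barrier in electronic energy with zero-point energy above the reactant at its lowest located minimum at ωB97M-V/def2-TZVP//B3LYP-D3(BJ)/def2-SVP in the gas phase. Enthalpy brings a 22.9 kcal/mol barrier in enthalpy above the reactant at its lowest located minimum at ωB97M-V/def2-TZVP//B3LYP-D3(BJ)/def2-SVP in the gas phase. Free energy brings a 24.4 kcal/mol barrier in free energy (harmonic, 1 atm) above the reactant at its lowest located minimum at ωB97M-V/def2-TZVP//B3LYP-D3(BJ)/def2-SVP in the gas phase. Giving the low modes their own treatment yields a 23.6 kcal/mol barrier in free energy (low modes after Grimme, 1 atm) above the reactant at its lowest located minimum at ωB97M-V/def2-TZVP//B3LYP-D3(BJ)/def2-SVP in the gas phase.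

The standard state says which reference a free energy refers to, and for dissolved species that reference is a fixed concentration instead of a fixed gas pressure. On that footing, harmonic modes give a 24.4 kcal/mol barrier in free energy (harmonic, 1 M) above the reactant at its lowest located minimum at ωB97M-V/def2-TZVP//B3LYP-D3(BJ)/def2-SVP in the gas phase. The low-mode treatment on that footing gives a 23.6 kcal/mol barrier in free energy (low modes after Grimme, 1 M) above the reactant at its lowest located minimum at ωB97M-V/def2-TZVP//B3LYP-D3(BJ)/def2-SVP in the gas phase.

Now keep the geometries and swap the functional. On the geometries optimised at B3LYP-D3(BJ)/def2-SVP, the saddle point's and those of the minima on both sides, the barrier in electronic energy above the reactant at its lowest located minimum in the gas phase comes to 25.4 kcal/mol at B3LYP-D3(BJ)/def2-SVP, 25.2 kcal/mol at M06-2X/def2-TZVP, 24.3 kcal/mol at PBE0-D3(BJ)/def2-SVP, 25.2 kcal/mol at ωB97X-D/def2-TZVP and 24.2 kcal/mol at ωB97M-V/def2-TZVP. Shift by shift, going from B3LYP-D3(BJ)/def2-SVP to M06-2X/def2-TZVP//B3LYP-D3(BJ)/def2-SVP, in electronic energy in the gas phase, moves the barrier, counted from the reactant at its lowest located minimum, by 0.2 kcal/mol, which counts as about the same. Then, going from B3LYP-D3(BJ)/def2-SVP to PBE0-D3(BJ)/def2-SVP//B3LYP-D3(BJ)/def2-SVP, in electronic energy in the gas phase, lowers the barrier, counted from the reactant at its lowest located minimum, by 1.1 kcal/mol. Finally, going from B3LYP-D3(BJ)/def2-SVP to ωB97X-D/def2-TZVP//B3LYP-D3(BJ)/def2-SVP, in electronic energy in the gas phase, moves the barrier, counted from the reactant at its lowest located minimum, by 0.2 kcal/mol, which counts as about the same.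

Where does the step lead?

The step ends on a reaction energy of -39.3 kcal/mol in electronic energy between the minima at the two ends of the path at ωB97M-V/def2-TZVP//B3LYP-D3(BJ)/def2-SVP in the gas phase. The calculation also holds a reaction energy of -39.8 kcal/mol in electronic energy between the minima at the two ends of the path at B3LYP-D3(BJ)/def2-SVP in the gas phase. It further yields a reaction energy of -39.5 kcal/mol in electronic energy between the separate, relaxed molecules of the two sides at ωB97M-V/def2-TZVP//B3LYP-D3(BJ)/def2-SVP in the gas phase.

The blind forecast of -42.0 kcal/mol for the reaction energy in electronic energy between the separate, relaxed molecules of the two sides at ωB97M-V/def2-TZVP//B3LYP-D3(BJ)/def2-SVP in the gas phase lies 2.5 kcal/mol under the calculated value.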